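Notes to self on one ylide and two alkynes, drawing first. The methoxymethyl case is `C=C/[CH:8]=[N+:7](/C)[CH2-:1].COC[C:5]#[CH:6]>>C=C[C@@H:8]1[N:7](C)[CH2:1][CH:6]=[C:5]1COC`. The ylide `C=C/[CH:8]=[N+:7](\[CH2-:1])C` has a vinyl group on C8, a methyl group on N7 and a bare methylene end at C1. Its partner `[CH:6]#[C:5]COC` has the methoxymethyl group on C5 and a hydrogen on C6. In the other member the alkyne is `[CH:6]#[C:5]OC` and the product is `C=C[C@H:8]1[C:5](OC)=[CH:6][CH2:1][N:7]1C`: same ylide, same labels, with the oxygen of a methoxy group bonded straight to C5.

Two bonds form, C8-C5 and C1-C6, and the five-membered ring of `C=C[C@H:8]1[C:5](COC)=[CH:6][CH2:1][N:7]1C` closes through N7. C8-N7 drops to a single bond, and C5-C6 is drawn triple on the left and double on the right. The one change sits on C5, an atom that gains a bond: in the methoxymethyl member a methylene stands between C5 and the oxygen, and in the methoxy member the oxygen is attached directly.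

The forecaster reasoned that the ylide was a strongly nucleophilic partner. It reasoned that the barrier would depend on how well the alkyne accepts electron density. It expected an oxygen lone pair on C5 to push density onto C6 and make the alkyne a poor acceptor. The saturated carbon of the methoxymethyl group should insulate its oxygen from the triple bond. The forecaster concluded that the methoxymethyl member would have the lower barrier, and it guessed a value for the gap between the two.

Here the level is ωB97M-V/def2-TZVP//B3LYP-D3(BJ)/def2-SVP in the gas phase, energies are told in electronic energy and a barrier is measured from the separated molecules, save where something else is named. On the order of the two barriers, the blind forecast that the methoxymethyl member would have the lower barrier holds: the barrier in electronic energy above the separated molecules at ωB97M-V/def2-TZVP//B3LYP-D3(BJ)/def2-SVP in the gas phase for the methoxy member, 1.0 kcal/mol, is higher than that for the methoxymethyl member, -1.0 kcal/mol. The size of the gap: the blind forecast of 2.5 kcal/mol for the gap by which the methoxymethyl member would lie below the other, both barriers taken in electronic energy above the separated molecules at ωB97M-V/def2-TZVP//B3LYP-D3(BJ)/def2-SVP in the gas phase, came out 0.5 kcal/mol too large, which counts as a hit. Read from one member to the other, the barrier in electronic energy above the separated molecules at ωB97M-V/def2-TZVP//B3LYP-D3(BJ)/def2-SVP in the gas phase of the methoxymethyl member lies 2.0 kcal/mol below that of the methoxy member. Same two members, geometry level: the barrier in electronic energy above the separated molecules at B3LYP-D3(BJ)/def2-SVP in the gas phase for the methoxy member, -0.1 kcal/mol, is higher than that for the methoxymethyl member, -3.3 kcal/mol.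

Now the two transition states, the reacting atoms in a ring of five in each. Bond orders are Wiberg bond orders in the IAO basis and charges are IAO charges, at B3LYP-D3(BJ)/def2-SVP. On position along the path, the transition state is early in both members. Start from C8-C5, the bond that lands on the changed carbon, and take C1-C6 with it. How evenly do they change? The synchronicity at the transition state of the methoxymethyl member, 0.75, is smaller than that at the transition state of the methoxy member, 0.96. In the methoxy member, at the transition state of the methoxy member, C1-C6 and C8-C5 are about equally far along. Across the pair, the two members are about the same in the mean share of their change in bond order that the two forming bonds have made, the charge on C8 and the charge on C1, all at the transition state.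

Where the step ends, with the ring closed: the reaction energy in electronic energy between the separate, relaxed molecules of the two sides at ωB97M-V/def2-TZVP//B3LYP-D3(BJ)/def2-SVP in the gas phase for the methoxymethyl member, -83.5 kcal/mol, is higher than that for the methoxy member, -92.5 kcal/mol.

Back to the changed carbon. The charge on C5 at the transition state of the methoxy member, 0.12 e, is more positive than that at the transition state of the methoxymethyl member, -0.09 e. At the other alkyne carbon, the charge on C6 at the transition state of the methoxymethyl member, -0.25 e, is more positive than that at the transition state of the methoxy member, -0.37 e. Does the charge on C6 at the transition state go with the barrier in this pair?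

In this pair the lower barrier in electronic energy above the separated molecules at ωB97M-V/def2-TZVP//B3LYP-D3(BJ)/def2-SVP in the gas phase goes with the less negative charge on C6 at the transition state.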